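`COC(=O)O[C@@H]1C[C@@:3]2(C)[N:1]=[CH:2][C@@H:6]1[N:8]=[N:7]2>>COC(=O)O[C@@H]1C[C:3](C)=[N:1][CH:2]=[CH:6]1.[N:8]#[N:7]`

`C[C@H]1C[C@:3]2(C)[N:1]=[CH:2][C@H:6]1[N:8]=[N:7]2>>C[C@H]1C[C:3](C)=[N:1][CH:2]=[CH:6]1.[N:8]#[N:7]`

Read from left to right, both reactions drawn here are of one class: each is a retro-Diels-Alder loss of dinitrogen from the bridged adduct of an azine and an alkene or allene.

What stays the same in the methoxycarbonyloxy member and the methyl member is the cage. Each reactant is a bicycle with C3 and C6 as bridgeheads, joined by three two-atom bridges: N1 and C2, doubly bonded to each other; N7 and N8, also doubly bonded; and a saturated two-carbon bridge, with a methylene on C3 and a substituted ring carbon on C6. C3 also carries a methyl group in both.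

In both reactions C3-N7 breaks and N8-C6 breaks, and no new bond forms between atoms that start apart. N7-N8 rises to a triple bond, C3-N1 and C6-C2 each rise to a double bond, and C2-N1 drops to a single bond.

The one change sits on the substituted ring carbon: a methoxycarbonyloxy group, attached through oxygen, in the methoxycarbonyloxy member, and a methyl group in the methyl member. That carbon keeps all its bonds, so the group is next to C6, a reacting atom; the methylene separates it from C3.

The products are dinitrogen, from N7 and N8, and a dihydropyridine whose six-membered ring holds C3, N1, C2, C6, the substituted carbon and the methylene.

The barriers are given in electronic energy, all of them at B3LYP-D3(BJ)/def2-SVP; both media use one set of geometries, optimised in the gas phase; no lower barrier is named where the two lie within 1.0 kcal/mol; both members' barriers are counted from the reactant at its lowest located minimum.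

The barriers in the gas phase are 6.2 kcal/mol for the methoxycarbonyloxy member and 7.5 kcal/mol for the methyl member: the methoxycarbonyloxy member has the lower barrier, by 1.3 kcal/mol.

The methoxycarbonyloxy member comes to a barrier of 7.1 kcal/mol in a conductor-like polarizable continuum model of toluene, the methyl member to one of 8.5 kcal/mol: the two lie 1.4 kcal/mol apart, and the methoxycarbonyloxy member has the lower barrier.

Going from the gas phase to the conductor-like model of toluene, the barrier of the methoxycarbonyloxy member moves by +0.9 kcal/mol, that of the methyl member by +1.0 kcal/mol; the methyl member's barrier less the methoxycarbonyloxy member's makes a gap of +1.3 kcal/mol before the change and of +1.4 kcal/mol after, a move of 0.1 kcal/mol.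

Over 416 counted pairs, made of 385 reactions of this class, a gap moves by 0.1 kcal/mol in the median where a barrier moves by 1.0 kcal/mol (sizes alone), and by 0.2 kcal/mol or less in eight pairs of ten; of the 71 pairs whose gap is called in the gas phase, the order in the conductor-like model of toluene is the same in 58, the reverse in none and too close to call in 13; the class's count takes in this pair too.

Should a further pair of this class come up, carry the gap over from the gas phase to the conductor-like model of toluene unchanged and allow 0.2 kcal/mol, which covers eight cases of ten; against a gap's 0.1 kcal/mol, a barrier's own median move is 1.0 kcal/mol: twice as much or more; these numbers leave aside how near the continuum model comes to the truth.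

With 0.1 kcal/mol, the move of this pair's gap lies within the allowance of 0.2 kcal/mol; the methoxycarbonyloxy member has the lower barrier in the gas phase and in the conductor-like model of toluene alike: the order holds.

How often such an estimate holds was counted on some computed cases of the class; for further cases it may hold less often.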